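Student: In `N[C:4](=[N+:6]=[CH-:5])[C:9]1(N)[C:1](=O)[NH:2]1>>N[c:4]1[n:6][cH:5][c:1](=O)[nH:2][c:9]1N`, how does a small ring turn into a large one, and what does that cost along the way?

Tutor: Let us begin with what the drawing of the reactant `N[C:4](=[N+:6]=[CH-:5])[C:9]1(N)[C:1](=O)[NH:2]1` shows. There is a three-membered ring made of C9, C1 and N2. C1 carries the carbonyl oxygen, N2 carries a hydrogen, and C9 carries an amino group as well as the side chain. That side chain starts at C4, which bears its own amino group and is doubly bonded to N6. N6 has the formal positive charge and is doubly bonded to C5, a carbon with one hydrogen and the formal negative charge. So the chain runs C9, C4, N6, C5, and its open end is C5.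

Now look at the product `N[c:4]1[n:6][cH:5][c:1](=O)[nH:2][c:9]1N`. It is a six-membered ring in which C5 is joined to C1, while C1 and C9 are linked only through N2. Two things must therefore happen as drawn: C1-C5 forms, and C1-C9 breaks. The carbonyl carbon C1 changes its carbon partner, from C9 to C5, and keeps N2 throughout. The reacting atoms C1, C9, C4, N6 and C5 make a ring of five atoms at the transition state.

That leaves questions which the drawing cannot settle. How high is the barrier? Where on the path does the transition state lie? How do the lengths of C1-C5 and C1-C9 stand at different points between the two ends?

For the energies we need a convention: the level is B3LYP-D3(BJ)/def2-SVP in the gas phase and the energies are given in electronic energy, unless something else is named; a barrier is counted from the minimum at the reactant end of the path. For the bonds we need one too: bond orders are Wiberg bond orders in the IAO basis and charges are IAO charges.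

Take the height of the climb. The path has a barrier of 13.1 kcal/mol in electronic energy above the minimum at the reactant end of the path at B3LYP-D3(BJ)/def2-SVP in the gas phase. Beside it, on the same geometries, stands a barrier of 12.8 kcal/mol in electronic energy above the minimum at the reactant end of the path at ωB97M-V/def2-TZVP//B3LYP-D3(BJ)/def2-SVP in the gas phase.

As for the place of the top, the transition state comes at 14% of the stretch of the path in which the bonds change. By another yardstick, judged by how far the bond changes have come, the transition state is early.

Next, walk past the top and look at the carbonyl carbon between its two carbon neighbours, C9 on one side and C5 on the other. In the calculation, 26% into the stretch of the path in which the bonds change, the electronic energy at B3LYP-D3(BJ)/def2-SVP in the gas phase stands at 9.1 kcal/mol above the minimum at the reactant end of the path; C1-C5 is 2.23 Å long (bond order 0.40), C1-C9 is 1.66 Å long (0.59).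

You may ask when each of the two bonds is midway through its change. For the new bond, C1-C5 reaches half of its change at 34% of the stretch of the path in which the bonds change. For the old one, C1-C9 reaches half of its change at 34% of that stretch. And on the shape of the whole route, the path runs in one stage.

What remains is the product end, where the six-membered ring is in place. Look once again at the same two distances from C1, and at the energy: 99% into the stretch of the path in which the bonds change, the electronic energy at B3LYP-D3(BJ)/def2-SVP in the gas phase stands at 60.8 kcal/mol below the minimum at the reactant end of the path; C1-C5 is 1.50 Å long (bond order 1.00), C1-C9 is 2.24 Å long (0.01).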